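`C[C:8](=[O:2])[N:6](c1ccccc1Cl)[SiH3:4]>>C/[C:8]([O:2][SiH3:4])=[N:6]\c1ccccc1Cl`

`CC[N:6]([SiH3:4])[C:8](C)=[O:2]>>CC/[N:6]=[C:8](\C)[O:2][SiH3:4]`

Taken from left to right as drawn, the one reaction is a 1,3-shift of a silyl group from nitrogen to oxygen and so is the other.

Same in both reactions: a carbon C8 bearing a methyl group and flanked by O2 and N6, plus one silyl group with its silicon Si4. Left-hand side, for either member: an amide carrying the silyl group on its nitrogen N6. Right-hand side: one molecule again, an isomer of the left-hand one, with the silyl group on oxygen O2. Bond changes, the same for both members: Si4-O2 is the new bond, Si4-N6 is lost, N6-C8 rises to a double bond and C8-O2 drops to a single bond.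

The one group that is changed is the remaining substituent on N6, directly on an atom whose bonds change. On the left-hand side it shares N6 with Si4 and C8; on the right-hand side N6 holds it and the double bond to C8. In the 2-chlorophenyl member a ring carbon is bonded to N6, and the chlorine stands on the ring carbon next to that one. In the ethyl member a methylene carbon is bonded to N6, with the methyl end one atom beyond it.

The reaction energies compared are electronic ones, for the gas phase; which member has the lower, that is the more negative, reaction energy is said only for differences above 1.0 kcal/mol; right-hand side less left-hand side, taken between the reactant and the product, each at its lowest located minimum: that is either member's reaction energy; the structures of reactants and products were optimised once, at B3LYP-D3(BJ)/def2-SVP, and both levels use them.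

The 2-chlorophenyl member has a reaction energy of 3.3 kcal/mol at B3LYP-D3(BJ)/def2-SVP, the ethyl member one of 5.8 kcal/mol: a difference of 2.5 kcal/mol, and the 2-chlorophenyl member lies lower.

Taken at B3LYP-D3(BJ)/def2-TZVP, the reaction energy is 1.2 kcal/mol in the 2-chlorophenyl member's case and 4.0 kcal/mol in the ethyl member's, so that the 2-chlorophenyl member lies 2.8 kcal/mol lower.

Subtracting the 2-chlorophenyl member's reaction energy from the ethyl member's gives the energy of a formal exchange: the ethyl member's reaction forwards, the 2-chlorophenyl member's backwards.

The 2-chlorophenyl member's reaction energy shifts by -2.1 kcal/mol between B3LYP-D3(BJ)/def2-SVP and B3LYP-D3(BJ)/def2-TZVP; the ethyl member's shifts by -1.8 kcal/mol; the difference was +2.5 kcal/mol and becomes +2.8 kcal/mol: a change of 0.3 kcal/mol.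

For 244 pairs from 171 reactions of the class, a reaction energy shifts by 1.7 kcal/mol in the median, a difference by 0.2 kcal/mol (sizes only); eight in ten differences change by 0.6 kcal/mol at most; 119 pairs can be ranked at B3LYP-D3(BJ)/def2-SVP, and at B3LYP-D3(BJ)/def2-TZVP the ranking is unchanged in 104, reversed in none and lost, as too close, in 15; this pair was itself counted.

On a further pair from this class, the difference at B3LYP-D3(BJ)/def2-SVP is kept as the estimate at B3LYP-D3(BJ)/def2-TZVP, with 0.6 kcal/mol either way covering eight cases out of ten; of the 119 ranked pairs the ranking survives in 104; one reaction energy alone shifts by 1.7 kcal/mol in the median, at least double the 0.2 kcal/mol of a difference; what is measured is the change of level, not the error of either level.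

This pair: a change of 0.3 kcal/mol in the difference, within the 0.6 kcal/mol that covers eight pairs in ten; the 2-chlorophenyl member stays the lower member, at B3LYP-D3(BJ)/def2-SVP and at B3LYP-D3(BJ)/def2-TZVP.

How often such an estimate holds was counted on some computed cases of the class; for further cases it may hold less often.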